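`C[N+:9]([B-:7](F)(F)[CH2:2][C:5](C(F)(F)F)=[CH2:4])=[CH2:3]`

A: At the saddle point of this step the reacting atoms form a ring of six: B7, C2, C5, C4, C3 and N9. The reaction as drawn is `C[N+:9]([B-:7](F)(F)[CH2:2][C:5](C(F)(F)F)=[CH2:4])=[CH2:3]>>C[N:9]([B:7](F)F)[CH2:3][CH2:4][C:5](C(F)(F)F)=[CH2:2]`

B: Read it off the structures. What is joined to what on the left?

A: Boron B7 carries two fluorines, the methylene carbon C2 and the nitrogen N9. N9 also bears a methyl group and is double-bonded to the methylene carbon C3. From C2 the chain runs to C5, which holds the trifluoromethyl group and is double-bonded to the methylene end C4. Formally N9 is positive and B7 negative; on the right both are neutral.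

B: And the bonds that change?

A: C4-C3 forms and C2-B7 breaks. C4-C5 drops to a single bond, C5-C2 rises to a double bond, and N9-C3 drops to a single bond. As drawn, from left to right, this step is a transfer of the allyl group from boron to the imine carbon within the adduct of an allylborane with an imine, over a ring of six, giving an aminoborane.

B: Which structures stand behind the energies?

A: The saddle point and the minima on both sides were optimised at B3LYP-D3(BJ)/def2-SVP in gas phase, and the ring of six at the saddle point is a boat. M06-2X/6-311+G(d,p) and ωB97X-D/def2-TZVP enter as single points on those structures.

B: Then the open questions. How high is the barrier at each of the three levels? How far apart do they stand?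

A: Take the barriers in turn. Unless something else is named, an energy here is an electronic energy at B3LYP-D3(BJ)/def2-SVP in the gas phase and a barrier is counted from the reactant at its lowest located minimum. The calculation gives a 16.3 kcal/mol barrier above the reactant at its lowest located minimum, in electronic energy at B3LYP-D3(BJ)/def2-SVP in the gas phase. Next comes a 20.6 kcal/mol barrier above the reactant at its lowest located minimum, in electronic energy at M06-2X/6-311+G(d,p)//B3LYP-D3(BJ)/def2-SVP in the gas phase. The third entry is a 20.3 kcal/mol barrier above the reactant at its lowest located minimum, in electronic energy at ωB97X-D/def2-TZVP//B3LYP-D3(BJ)/def2-SVP in the gas phase.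

B: And from the reactant to the product?

A: The step starts with a -21.4 kcal/mol reaction energy between the reactant and the product, each at its lowest located minimum, in electronic energy at B3LYP-D3(BJ)/def2-SVP in the gas phase. Next comes a -20.7 kcal/mol reaction energy between the reactant and the product, each at its lowest located minimum, in electronic energy at M06-2X/6-311+G(d,p)//B3LYP-D3(BJ)/def2-SVP in the gas phase. The third entry is a -23.9 kcal/mol reaction energy between the reactant and the product, each at its lowest located minimum, in electronic energy at ωB97X-D/def2-TZVP//B3LYP-D3(BJ)/def2-SVP in the gas phase.

B: Now the barriers against the level of the geometry, one level at a time.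

A: From B3LYP-D3(BJ)/def2-SVP to M06-2X/6-311+G(d,p)//B3LYP-D3(BJ)/def2-SVP the barrier, counted from the reactant at its lowest located minimum, rises by 4.3 kcal/mol; both barriers are in electronic energy in the gas phase. Then, from B3LYP-D3(BJ)/def2-SVP to ωB97X-D/def2-TZVP//B3LYP-D3(BJ)/def2-SVP the barrier, counted from the reactant at its lowest located minimum, rises by 4.0 kcal/mol; both barriers are in electronic energy in the gas phase.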